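The forecaster could see two drawn molecules, the product, the list of bonds that change, and the method that was to be used. It could see no energy, no distance and no geometry of the saddle point. To name the molecules, partner A is `C/[CH:7]=[C:5](/C)N`, which bears C5 and C7, and partner B is `[O:9]=[CH:6]O`, which bears C6 and O9. In the first of them C5 carries the amino group and a methyl group, and C7 carries the other methyl group. In the second C6 carries a hydroxyl group and is doubly bonded to O9. The product `C[C@H:7]1[O:9][C@@H:6](O)[C@@:5]1(C)N` is a ring of four atoms, three carbons and one oxygen. To get there, C5-C6 forms and C7-O9 forms. C5-C7 drops to a single bond, and C6-O9 drops to a single bond as well.

From these drawings the forecaster reasoned that a thermal closure of four atoms from two double bonds is a forbidden kind of addition. It thought that the geometry would have to twist to get through, and that the climb should therefore stand above that of an allowed six-electron process. The forecaster argued that the way the two molecules are joined here runs against the usual habit of an amino-substituted alkene, so that charge separation would be less available as a help. It expected the groups gathered around C5 and C6 to add to the cost. On the two new bonds, the forecaster judged that the carbon-carbon contact would be the tighter one at the saddle point, since the carbonyl carbon should be the site that takes electrons and the nitrogen on C5 could push density toward it, though this last reason mistakenly treats C5 as the nucleophilic carbon, which in this enamine is C7. The carbon-oxygen contact was expected to stay long. On where the saddle point lies along the way, the forecaster concluded that it would be central, given the long carbon-oxygen distance it pictured.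

Now to the calculation, starting with geometry. At the saddle point the reacting atoms C5, C6, O9 and C7 make a ring of four atoms, and the motion across it shows up as a single imaginary frequency of 938i cm-1. The optimised structure has a C5-C6 distance of 1.85 Å at the transition state. On this carbon-carbon contact, the forecast of 2.05 Å for C5-C6 was 0.20 Å too long. For scale, the finished ring shows a C5-C6 distance of 1.56 Å at the product end of the path. The other new contact comes out as a C7-O9 distance of 2.12 Å at the transition state. The forecast of 2.45 Å for C7-O9 was 0.33 Å too long. In the finished oxetane the same pair of atoms stands at a C7-O9 distance of 1.44 Å at the product end of the path.

How much bonding goes with these distances? A word on definitions: the bond orders are of Wiberg's kind, in the IAO basis and the charges are IAO charges, at B3LYP-D3(BJ)/def2-SVP. By that count, the bond order of C7-O9 at the transition state, 0.31, is smaller than that of C5-C6, 0.51. The two old double bonds appear as C5-C7 with a bond order of 1.20 at the transition state and C6-O9 with a bond order of 1.24. Charge has moved between the molecules too: partner A has given up 0.28 e of charge at the transition state. Expressed as progress, C5-C6 stands at 55% of its change in bond order at the transition state, and C7-O9 stands at 32% of its change in bond order. Over the pair, on average the two forming bonds stand at 44% of their change in bond order. As to the place of the saddle point along the way, the blind forecast that the transition state would be central holds: this is a central transition state.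

That leaves the energies, and their convention comes before them: what follows is electronic energy at ωB97M-V/def2-TZVP on geometries from B3LYP-D3(BJ)/def2-SVP in the gas phase wherever nothing else is named, with each barrier counted from the complex of the two partners. A practical chemist wants to know what each molecule pays to be bent into shape. The computed split has an electronic distortion energy of partner A of 19.8 kcal/mol at B3LYP-D3(BJ)/def2-SVP in the gas phase. Beside it stands an electronic distortion energy of partner B of 25.1 kcal/mol at B3LYP-D3(BJ)/def2-SVP in the gas phase. The contact between the two bent molecules contributes an electronic interaction energy of 15.4 kcal/mol between the two distorted partners at the transition state at B3LYP-D3(BJ)/def2-SVP in the gas phase. Across the whole step the calculation finds a 15.9 kcal/mol reaction energy in electronic energy between the minima at the two ends of the path at ωB97M-V/def2-TZVP//B3LYP-D3(BJ)/def2-SVP in the gas phase. The climb itself comes out as a 72.4 kcal/mol barrier in electronic energy above the complex of the two partners at ωB97M-V/def2-TZVP//B3LYP-D3(BJ)/def2-SVP in the gas phase. For this height, the blind forecast of 38.0 kcal/mol for the barrier in electronic energy above the complex of the two partners at ωB97M-V/def2-TZVP//B3LYP-D3(BJ)/def2-SVP in the gas phase was 34.4 kcal/mol too low.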